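Student: What happens, bond by bond, when the three-membered ring of `[H]/[O+]=[C-]/C1=CC1` opens to `C=CC#CO`?

Let us begin at the reactant end of the path, with every bond still as drawn. With labels the reactant is `[H]/[O+]=[C-:4]/[C:8]1=[CH:6][CH2:2]1`. The ring has three carbon atoms: C8, C6 and C2. C8 and C6 are joined by a double bond, and C2 is the methylene corner, joined by single bonds to both of them. Outside the ring, C8 carries C4, which is drawn with a negative formal charge and a double bond to a protonated oxygen with a positive formal charge.

Now the product, `O[C:4]#[C:8][CH:6]=[CH2:2]`. The ring is gone. C4 bears a hydroxyl group and is drawn with a triple bond to C8. C8 is linked by a single bond to C6, and C6 has a double bond to C2, now a terminal methylene end. Setting the two drawings side by side gives the list of changes. C2-C8 breaks. C4-C8 rises to a triple bond, and the bond from C4 to the oxygen drops to a single bond. C6-C8 drops to a single bond. C6-C2 rises to a double bond. The reacting atoms at the transition state form a ring of three atoms, the very ring that opens.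

That leaves questions for the calculation. How high is the climb? Where on the path does the transition state lie? How does C2-C8 stand at points along the way? Does the opening pass through any halt?

Two conventions come in here. On bonding, by bond order is meant the Wiberg bond order in the IAO basis. On energy, energies are given in electronic energy at B3LYP-D3(BJ)/def2-SVP in the gas phase, unless something else is named, and a barrier is counted from the minimum at the reactant end of the path.

Look at the ring bond between the methylene corner and C8 near the start of the stretch: at 3% of the stretch of the path in which the bonds change the electronic energy at B3LYP-D3(BJ)/def2-SVP in the gas phase is 1.6 kcal/mol above the minimum at the reactant end of the path, with C2-C8 at 1.62 Å (bond order 0.81).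

Next comes the top of the path. The calculation finds that the transition state lies at 32% of the stretch of the path in which the bonds change, and judged by how far the bond changes have come, the transition state is early. For the height of that top the calculation gives a barrier of 5.4 kcal/mol in electronic energy above the minimum at the reactant end of the path at B3LYP-D3(BJ)/def2-SVP in the gas phase. On the same geometries, the second method gives a barrier of 8.7 kcal/mol in electronic energy above the minimum at the reactant end of the path at ωB97M-V/def2-TZVP//B3LYP-D3(BJ)/def2-SVP in the gas phase.

How far along is the breaking bond when its change is at the midpoint? The calculation finds that C2-C8 reaches half of its change at 44% of the stretch of the path in which the bonds change.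

As for a halt on the way, the path has a single stage.

Beyond the top, keep your eye on the same pair of atoms, the methylene carbon and C8, and on the energy: at 75% of the stretch of the path in which the bonds change the electronic energy at B3LYP-D3(BJ)/def2-SVP in the gas phase is -10.1 kcal/mol above the minimum at the reactant end of the path, with C2-C8 at 2.05 Å (bond order 0.15).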